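Question: which bonds change in the step `C[c:8]1oc(=O)[cH:2][cH:5][cH:7]1.CO[C:6]#[C:1]C>>CO[C:6]1=[C:1](C)[C@@H:2]2C(=O)O[C@@:8]1(C)[CH:7]=[CH:5]2`, and where does its computed barrier stand within its class?

As drawn, from left to right, this step is a Diels-Alder reaction of a 2-pyrone with an alkyne.

C8 of the pyrone carries a methyl group and is bonded to the ring oxygen. C2 carries one hydrogen and is bonded to the carbonyl carbon of the ester group. C5 and C7, the two ring atoms between C2 and C8, each carry one hydrogen. On the alkyne, C6 carries a methoxy group and C1 a methyl group. Two bonds form: C2-C1 and C8-C6. C2-C5 and C7-C8 each drop to a single bond, and C5-C7 rises to a double bond. C1-C6, drawn triple in the alkyne, is drawn double in the product. In the product, C8 is bonded to four atoms other than hydrogen: its methyl carbon, the ring oxygen, C7 and C6. C2 and C8 are the bridgeheads of the bicyclic product, linked by C1-C6, by C5-C7 and by the ester group.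

Each barrier stands above the separated molecules; nothing was optimised in a solvent model: the gas-phase geometries are kept, and the energy in such a model is computed on them as they are; barriers are told in electronic energy, at B3LYP-D3(BJ)/def2-SVP. In the gas phase this step's barrier is 19.2 kcal/mol; in a conductor-like polarizable continuum model of acetonitrile it is 20.9 kcal/mol: a change of +1.7 kcal/mol. Among the steps counted for the class, 389 in all, eight of ten shifts lie from +0.4 kcal/mol to +2.2 kcal/mol, around a median of +1.3 kcal/mol; this step belongs to those counted and lies within that span. For a further step that belongs to this class, add 1.3 kcal/mol to its barrier in the gas phase to estimate the one in the conductor-like model of acetonitrile, plus or minus 0.9 kcal/mol (so far does the span reach from its median); what the margin covers is the shift's spread among the counted steps, not a model's error; more than half of the median shift is margin here (0.9 kcal/mol of 1.3 kcal/mol): the direction carries to a further step, the size much less so. Carried out on this step, the rule gives 19.2 kcal/mol plus 1.3 kcal/mol, that is 20.5 kcal/mol; the barrier computed in the conductor-like model of acetonitrile is 20.9 kcal/mol; the two lie 0.4 kcal/mol apart, inside the margin; had nothing been added, 1.7 kcal/mol would lie between the two.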